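Notes to self on the diazo plus enamine cycloaddition. What the forecaster could see: the two drawn structures, the list of bonds that change, the method and the medium. What it could not see: any energy, length or bond order from the calculation.

Start with the structures. The reaction is `CC(=O)[CH:5]=[N+:8]=[N-:3].CN(C)[CH:7]=[CH2:4]>>CC(=O)[C@@H:5]1[N:8]=[N:3][CH2:4][C@H:7]1N(C)C`, and partner A is `CC(=O)[CH:5]=[N+:8]=[N-:3]`, which bears N3, C5 and N8, and partner B is `[CH2:4]=[CH:7]N(C)C`, which bears C4 and C7. C5 carries the acetyl group and is joined to N8, which is joined to the terminal N3. In the other molecule, C7 carries the dimethylamino group and C4 is the methylene end. Two new bonds are needed: C5-C7 forms and N3-C4 forms. That closes a five-membered ring in the product, with the acetyl group and the dimethylamino group on neighbouring ring carbons.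

Now the forecast, retold briefly. The forecaster reasoned that the acetyl group would pull electron density out of the diazo unit and make it the accepting side. It reasoned that the dimethylamino group would push density onto C4, so that C4 should be the nucleophilic end. N3 was thought to be the electrophilic end of the diazo unit. The forecaster concluded that N3-C4 should be close to a forming-bond distance at the saddle point. It expected C5-C7 to stay considerably longer, since C7 should be able to carry a developing positive charge next to the amine lone pair. The forecaster judged this pairing of the two molecules to be very favourable, so the barrier should be low for a cycloaddition. It also expected a saddle point early on the path, with not much ring closure yet.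

On to the calculation, geometry first. At the saddle point the reacting atoms form a ring of five atoms, with the acetyl carbonyl group in the s-trans arrangement relative to the C5-N8 double bond beside it. For the carbon-carbon contact the optimised structure has C5-C7 measuring 2.35 Å at the transition state, on the way to C5-C7 measuring 1.54 Å at the product end of the path. The blind forecast of 2.75 Å for C5-C7 at the transition state was 0.40 Å too long. The nitrogen-carbon contact comes out as N3-C4 measuring 2.01 Å, and the same bond ends as N3-C4 measuring 1.48 Å at the product end of the path. On this second distance, the blind forecast of 2.05 Å for N3-C4 at the transition state was 0.04 Å too long, which counts as a hit.

Next question: how far have the bonds come? A convention to fix before that: by bond order is meant the Wiberg bond order in the IAO basis, by charge the IAO charge, at B3LYP-D3(BJ)/def2-SVP. Bond by bond, C5-C7 stands at 30% of its change in bond order at the transition state, and N3-C4 stands at 49% of its change in bond order. Averaged, on average the two forming bonds stand at 40% of their change in bond order. As to where the saddle point lies on the path: the blind forecast that the transition state would be early holds: the saddle point is early.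

Then the orbitals of the two molecules, worth keeping for later: the gap from the HOMO of partner B to the LUMO of partner A at B3LYP-D3(BJ)/def2-SVP, 3.1 eV, is smaller than the gap from the HOMO of partner A to the LUMO of partner B at B3LYP-D3(BJ)/def2-SVP, 7.9 eV.

Energies come last. Convention for these notes: the level is ωB97M-V/def2-TZVP//B3LYP-D3(BJ)/def2-SVP in the gas phase and the energies are given in electronic energy, unless something else is named; a barrier is counted from the separated molecules. The product side is reached with a reaction energy in electronic energy between the separate, relaxed molecules of the two sides at ωB97M-V/def2-TZVP//B3LYP-D3(BJ)/def2-SVP in the gas phase that comes to -27.0 kcal/mol. At the level of the geometry optimisation there is a split of the barrier into parts: the 30.1 kcal/mol of electronic energy to distort partner A, the 9.7 kcal/mol of electronic energy to distort partner B and the electronic interaction energy of -23.7 kcal/mol between them add up to the barrier of 16.1 kcal/mol in electronic energy above the separated molecules at B3LYP-D3(BJ)/def2-SVP in the gas phase. The single-point energy on that geometry yields a barrier in electronic energy above the separated molecules at ωB97M-V/def2-TZVP//B3LYP-D3(BJ)/def2-SVP in the gas phase that comes to 21.3 kcal/mol. Concerning the height of the barrier, the blind forecast of 10.5 kcal/mol for the barrier in electronic energy above the separated molecules at ωB97M-V/def2-TZVP//B3LYP-D3(BJ)/def2-SVP in the gas phase was 10.8 kcal/mol too low.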